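A: Two bonds change outright in `C/[CH:3]=[N:8]/[NH:5][NH:2][CH:9](C)O>>C[C@H:3](/[N:8]=[NH+:5]\[NH-:2])[C@@H:9](C)O`: C9-C3 forms and C9-N2 breaks.

B: So the carbon carrying the methyl and hydroxyl groups leaves N2 and ends up on C3. What happens at C3 itself?

A: C3 starts out double-bonded to N8. C3-N8 drops to a single bond, and C3 ends up carrying a hydrogen, a methyl group, N8 and C9.

B: And the nitrogen chain?

A: N8, N5 and N2 stay in a row, and N8-N5 rises to a double bond. In the product as drawn, N5 bears a positive formal charge and N2 a negative one, and each of the two keeps one hydrogen.

B: Where does the saddle point for this shift come from?

A: The saddle point and the minima on both sides were optimised at B3LYP-D3(BJ)/def2-SVP in the gas phase. Every other level here is a single point on those geometries.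

B: Then two things are open. How high is the barrier for this shift of carbon from one nitrogen to another atom? And what does each change of level do to that number, in which direction and by how much?

A: One convention to begin with: energies are given in electronic energy at B3LYP-D3(BJ)/def2-SVP in the gas phase, unless something else is named, and a barrier is counted from the minimum at the reactant end of the path. Take the differences level by level, starting with the level that keeps the basis set of the geometry. Going from B3LYP-D3(BJ)/def2-SVP to B3LYP/def2-SVP//B3LYP-D3(BJ)/def2-SVP, in electronic energy in the gas phase, raises the barrier, counted from the minimum at the reactant end of the path, by 2.1 kcal/mol.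

B: And the two levels that carry the other basis set?

A: Taking them one at a time, going from B3LYP-D3(BJ)/def2-SVP to M06-2X/def2-TZVP//B3LYP-D3(BJ)/def2-SVP, in electronic energy in the gas phase, raises the barrier, counted from the minimum at the reactant end of the path, by 7.9 kcal/mol. For the remaining level, going from B3LYP-D3(BJ)/def2-SVP to ωB97M-V/def2-TZVP//B3LYP-D3(BJ)/def2-SVP, in electronic energy in the gas phase, raises the barrier, counted from the minimum at the reactant end of the path, by 7.3 kcal/mol.

B: Those are differences. What are the barriers themselves, in the same order of levels?

A: With the saddle point and the minima on both sides kept as optimised at B3LYP-D3(BJ)/def2-SVP, the barrier in electronic energy above the minimum at the reactant end of the path in the gas phase comes to 55.9 kcal/mol at B3LYP-D3(BJ)/def2-SVP, 57.9 kcal/mol at B3LYP/def2-SVP, 63.8 kcal/mol at M06-2X/def2-TZVP and 63.1 kcal/mol at ωB97M-V/def2-TZVP.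

B: Now the two ends of the path. Where does the product minimum stand against the reactant minimum at each of these levels?

A: The step carries a reaction energy of 7.8 kcal/mol in electronic energy between the minima at the two ends of the path at B3LYP-D3(BJ)/def2-SVP in the gas phase. Next comes a reaction energy of 9.3 kcal/mol in electronic energy between the minima at the two ends of the path at B3LYP/def2-SVP//B3LYP-D3(BJ)/def2-SVP in the gas phase. The remaining two entries are a reaction energy of 10.0 kcal/mol in electronic energy between the minima at the two ends of the path at M06-2X/def2-TZVP//B3LYP-D3(BJ)/def2-SVP in the gas phase and a reaction energy of 9.1 kcal/mol in electronic energy between the minima at the two ends of the path at ωB97M-V/def2-TZVP//B3LYP-D3(BJ)/def2-SVP in the gas phase.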